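`CS[C:5]([O:4][C@@H:6](CC(F)(F)F)[CH2:9]C)=[S:8]>>C/[CH:9]=[CH:6]/CC(F)(F)F.CS[C:5](=[O:4])[SH:8]`

`CCOC(=O)C[C@@H:6]([CH2:9]C)[O:4][C:5](SC)=[S:8]>>CCOC(=O)C/[CH:6]=[CH:9]/C.CS[C:5](=[O:4])[SH:8]`

As drawn, from left to right, either reaction is a Chugaev elimination.

The two structures differ in one group: the trifluoromethyl member has a trifluoromethyl group at the spot where the ethoxycarbonyl member has an ethoxycarbonyl group. Each molecule is a xanthate ester of a secondary alcohol: the oxygen O4 links the carbinol carbon C6 to the thiocarbonyl carbon C5, and C5 carries the double-bonded sulfur S8 and a methylsulfanyl group. C6 also bears an ethyl group, whose methylene carbon C9 holds the hydrogen H9. The third carbon-side neighbour to note is a second methylene carbon on C6, and the changed group hangs on that carbon. It stands one carbon away from C6 and sits on no atom that gains or loses a bond.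

Both members react alike. The H9-S8 bond forms, the H9-C9 bond breaks, and the C6-O4 bond breaks. C9-C6 rises to a double bond, O4-C5 rises to a double bond, and C5-S8 drops to a single bond. H9, S8, C5, O4, C6 and C9 make up a ring of six atoms at the transition state. The products are a trans alkene, with a methyl group on C9 and the methylene carbon with the changed group on C6, and a second molecule in which C5 holds O4, the methylsulfanyl group and S8, with the former H9 now on S8.

Both kinds of energy rest on the geometries computed at B3LYP-D3(BJ)/def2-SVP, and the harmonic frequencies are computed there too; all barriers here come from one level, B3LYP-D3(BJ)/def2-SVP, in the gas phase; two barriers that lie 1.0 kcal/mol or less apart count as too close to call; the two barriers have the same kind of zero: the reactant at its lowest located minimum; 298.15 K and 1 atm, ideal gas, are the conditions of the free energies.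

In electronic energy one finds a barrier of 38.4 kcal/mol for the trifluoromethyl member and of 35.5 kcal/mol for the ethoxycarbonyl member; the ethoxycarbonyl member's is the lower by 2.9 kcal/mol.

The barriers in free energy are 33.0 kcal/mol for the trifluoromethyl member and 31.6 kcal/mol for the ethoxycarbonyl member: the two lie 1.4 kcal/mol apart, and the ethoxycarbonyl member has the lower barrier.

The trifluoromethyl member's barrier moves by -5.4 kcal/mol from electronic energy to free energy, the ethoxycarbonyl member's by -3.9 kcal/mol; with its sign, as the ethoxycarbonyl member's barrier less the trifluoromethyl member's, the gap reads -2.9 kcal/mol and then -1.4 kcal/mol: a move of 1.5 kcal/mol.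

For the 119 pairs counted in this class, which 134 reactions make up, barriers move by 5.3 kcal/mol in the median, gaps by 0.7 kcal/mol, each taken without its sign; in eight of ten pairs the gap moves by 1.5 kcal/mol at most; 86 of the pairs have a gap that is called in electronic energy: in free energy the order is kept in 69 of these, turned round in none and too close to call in 17; the class's count takes in this pair too.

If a further pair of this class is in question, take the gap in electronic energy as the estimate of the gap in free energy, usually to within 1.5 kcal/mol; against a gap's 0.7 kcal/mol, a barrier's own median move is 5.3 kcal/mol: twice as much or more; the 1.5 kcal/mol comes from the spread of the gaps' moves and says nothing of the error of the harmonic treatment.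

Here the gap moves by 1.5 kcal/mol, which is within the allowance of 1.5 kcal/mol; the ethoxycarbonyl member has the lower barrier in electronic energy and in free energy alike: the order holds.

How often such an estimate holds was counted on some computed cases of the class; for further cases it may hold less often.

Outside that comparison, on the same geometries, the more reliable ωB97M-V/def2-TZVP gives electronic barriers of 43.1 kcal/mol for the trifluoromethyl member and 42.7 kcal/mol for the ethoxycarbonyl member. By those values the two barriers are too close to rank. In free energy, by the same corrections as above, they become 37.7 kcal/mol for the trifluoromethyl member and 38.8 kcal/mol for the ethoxycarbonyl member, so there the trifluoromethyl member has the lower barrier, the reverse of the order found above.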